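How do I work out, from the drawing alone, what happens when this nitrone meets this alkene?

Start with the bonds: two new ones have to be made in `CC(C)(C)[N+:1](=[CH2:5])[O-:9].O=C[CH:3]=[CH2:8]>>CC(C)(C)[N:1]1[CH2:5][C@@H:3](C=O)[CH2:8][O:9]1`, and they are C5-C3 and O9-C8. C5-C3 forms between the methylene carbon attached to N1 and the alkene carbon that carries the formyl group. O9-C8 forms between the negatively charged oxygen and the methylene end of the alkene. No bond has to break outright. Instead, C5-N1 drops to a single bond, and C3-C8 drops to a single bond.

Now read the rest of the drawing. On the left, N1 carries the tert-butyl group and a formal positive charge, and O9 carries a formal negative charge. On the right, C3 carries the formyl group. C5 and O9 are both bonded to N1, so a unit of three atoms meets the unit of two atoms, C3 and C8. The drawn product has a five-membered ring, running N1, C5, C3, C8, O9 and back to N1. The tert-butyl group stays on N1, and the formyl group stays on C3.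

The step drawn here, read from left to right, is a 1,3-dipolar cycloaddition of a nitrone to an alkene.

The transition state in this calculation is exo, with formyl as the reference group, and s-trans. What remains open are the distances and the energies along the path, and we can take them one question at a time. Two conventions come along with them. What follows is electronic energy at B3LYP-D3(BJ)/def2-SVP in the gas phase, with each barrier counted from the complex of the two partners, wherever nothing else is named. Charges are IAO charges and bond orders are Wiberg bond orders in the IAO basis.

Keep your eye on the atoms that carry the new bonds: C5 and C3 on one side of the ring, O9 and C8 on the other. How far apart do these pairs stand at a point on the path? At 51% of the stretch of the path in which the bonds change, the electronic energy at B3LYP-D3(BJ)/def2-SVP in the gas phase is 11.3 kcal/mol above the complex of the two partners, with C5-C3 at 2.25 Å (bond order 0.32), O9-C8 at 1.97 Å (0.42).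

Where does the transition state lie? The transition state comes at 55% of the stretch of the path in which the bonds change. How far have the bond changes come there? Judged by how far the bond changes have come at the transition state, 42% on average (under 40% early, over 60% late), the transition state is central; the per cent of the stretch says where it lies on the way, which is another measure. The path has a single stage.

How high is the climb to the transition state? The climb comes out as a barrier of 11.5 kcal/mol at B3LYP-D3(BJ)/def2-SVP in the gas phase, in electronic energy, above the complex of the two partners. Beside it stands a barrier of 13.7 kcal/mol at ωB97M-V/def2-TZVP//B3LYP-D3(BJ)/def2-SVP in the gas phase, in electronic energy, above the complex of the two partners.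

Now look once more at C5-C3 and O9-C8. At 73% of the stretch of the path in which the bonds change, the electronic energy at B3LYP-D3(BJ)/def2-SVP in the gas phase is 6.8 kcal/mol above the complex of the two partners, with C5-C3 at 1.99 Å (bond order 0.61), O9-C8 at 1.74 Å (0.70). At 73% of that stretch the path is not yet at its end: the energy there lies 24.1 kcal/mol above the minimum at the product end of the path. Over the step as a whole, the calculation gives a reaction energy of -17.3 kcal/mol at B3LYP-D3(BJ)/def2-SVP in the gas phase, in electronic energy, between the minima at the two ends of the path.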